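What has to happen to the bonds in `COC(OC)[C@@H:8]1[CH:3]=[C:7](OC)[C:4]1=O>>COC(OC)/[CH:8]=[CH:3]\[C:7](OC)=[C:4]=O`, and how high is the barrier for it?

Begin with the bonds. C4-C8 breaks, and that is the one link between atoms that goes away. C4-C7 rises to a double bond. C3-C8 rises to a double bond. C7-C3 drops to a single bond. No new connection between atoms appears anywhere, so the count is one bond broken and three bonds whose order changes.

Now read the reactant with those changes in mind. It is a ring of four carbons. C4 is the carbonyl carbon, bonded to C7 and C8. C7 carries a methoxy group and is joined by the ring double bond to C3, which bears one hydrogen. C8 is bonded to both C3 and C4, carries one hydrogen and the dimethoxymethyl group, and is the stereocentre as drawn.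

With C4-C8 broken, the skeleton is an open chain: the dimethoxymethyl group, C8, C3, C7, C4 and the carbonyl oxygen. The two carbons at the break, C4 and C8, each take up a new double bond, and the drawn product shows which. C4 keeps its double bond to oxygen and is now double-bonded to C7 as well, so the chain ends in a ketene unit, with the methoxy group still on C7. C8 is now an alkene carbon, double-bonded to C3, and the stereocentre is gone. The product is drawn cis at that double bond: the dimethoxymethyl group on C8 and C7 on C3 stand on the same side. The methoxy group and the dimethoxymethyl group come through intact. The step runs through one saddle point between the ring and the open chain.

Energies are electronic, at B3LYP-D3(BJ)/def2-SVP; the barrier is counted from the minimum at the reactant end of the path; each number in a solvent rests on single points at the gas-phase geometries and is set against the gas phase; 0.5 kcal/mol or less counts as about the same. The calculation gives this ring opening a barrier of 32.4 kcal/mol in the gas phase. With the conductor-like model, acetonitrile raises the barrier by 1.3 kcal/mol; toluene raises it by 0.8 kcal/mol. With SMD, acetonitrile raises the barrier by 1.5 kcal/mol; toluene raises it by 0.9 kcal/mol. The conductor-like model and SMD lie within 0.5 kcal/mol of each other in the barrier, for each solvent. Charges are IAO charges. The labelled atoms are C3, C4, C7 and C8, the ring carbons of the reactant as drawn: at them C4-C8 breaks, C4-C7 rises to a double bond, C3-C8 rises to a double bond and C7-C3 drops to a single bond. Signs aside, the labelled atoms bear about as much charge at the transition state as at the reactant end of the path. In every 100 steps computed alike whose labelled atoms bear about as much charge, signs aside, at the transition state, acetonitrile in the conductor-like model lowers the barrier in 51, raises it in 16 and leaves it about the same in 33: this step belongs to the 16 with the higher barrier; in SMD acetonitrile raises this step's barrier.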